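What is each labelled atom of the first reaction in its molecule? `[H]/[N:9]=[C:6](\C)[C:8](C)([C:1]#C)[OH:5]>>C#[C:1][C:6](C)([NH2:9])[C:8](C)=[O:5]` is the first reaction. On its left side stands one molecule, an imine that also bears a hydroxyl group and an ethynyl group. N9 is the imine nitrogen: it carries one hydrogen and is double-bonded to C6. C6 is the imine carbon; it bears a methyl group and is joined to C8. C8 is a carbon with four different neighbours: C6, a methyl group, the hydroxyl oxygen O5 and the alkyne carbon C1. H5 is the hydrogen on O5. C1 is the inner carbon of the triple bond, and its partner in that bond is the unlabelled terminal carbon with its hydrogen.

And the named atoms of the second reaction? `[H]/[O+]=[C-:4]\[O:13][CH2:11][CH2:2]C>>O[CH:4]=[O:13].C[CH:2]=[CH2:11]` is the second reaction. Here too one molecule stands on the left. C4 is drawn with a negative formal charge; it is double-bonded to an unlabelled oxygen that bears a hydrogen and a positive formal charge, and it is single-bonded to O13. O13 is the oxygen that links C4 to a propyl chain. C11 is the methylene carbon of that chain bound to O13, C2 is the next methylene carbon, and the chain ends in a methyl group on C2. H2 is one of the two hydrogens on C2.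

Which bonds change in the first reaction? Two bonds form and two break. C8-C1 breaks and C6-C1 forms: the ethynyl group moves from C8 to the neighbouring carbon C6. O5-H5 breaks and N9-H5 forms: the hydroxyl hydrogen goes over to the nitrogen. C8-O5 rises to a double bond, and C6-N9 drops to a single bond. The product is `C#[C:1][C:6](C)([NH2:9])[C:8](C)=[O:5]`. In it C6 bears a methyl group, the ethynyl group, the amino group of N9 and the acetyl group built from C8, O5 and a methyl group. The imine and the hydroxyl group are gone; a ketone carbonyl and an amino group are new. At the transition state the reacting atoms form a ring of six atoms.

Which bonds change in the second reaction? One bond forms and two break. C4-H2 forms and C2-H2 breaks: a hydrogen of the chain goes over to the carbon that was drawn with the negative charge. C11-O13 breaks, and the chain is cut off from its oxygen. C4-O13 rises to a double bond, C2-C11 rises to a double bond, and the bond between C4 and the unlabelled oxygen drops to a single bond. Two products result: `O[CH:4]=[O:13]`, which is formic acid, and `C[CH:2]=[CH2:11]`, which is propene. Neither is drawn with a formal charge. At the transition state the reacting atoms form a ring of five atoms.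

Where are the two alike, and where not, going by the drawings? In both a hydrogen leaves one atom and ends on another, and both end with a carbonyl group that was absent at the start. In one the hydrogen travels from oxygen to nitrogen, in the other from carbon to carbon. One moves a carbon group between two neighbouring carbons and keeps every atom in a single molecule; the other cuts a carbon-oxygen bond and leaves an acid and an alkene. One starting molecule holds nitrogen and a triple bond and is drawn uncharged; the other holds neither and is drawn with two formal charges. The rings of reacting atoms differ in size too. On the count of molecules, the second reaction turns one molecule into two, the first reaction one into one; in both a hydrogen is among the atoms whose bonds form or break.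

How high is each barrier, told in five kinds of energy?

Each barrier is counted from the minimum at the reactant end of the path; all stand at ωB97M-V/def2-TZVP on geometries from B3LYP-D3(BJ)/def2-SVP in the gas phase. The frequencies at B3LYP-D3(BJ)/def2-SVP give the zero-point and thermal terms; the temperature is 298.15 K. From electronic energy to free energy, the first reaction's barrier in kcal/mol reads 40.1, 38.4 (zero-point energy added), 38.5 (enthalpy), 38.4 (free energy, harmonic, 1 atm), 38.3 (free energy, low modes after Grimme, 1 M). The second reaction's barrier in kcal/mol: electronic energy 35.4; with zero-point energy 32.1; enthalpy 31.8; free energy (harmonic, 1 atm) 32.7; free energy (low modes after Grimme, 1 M) 32.4.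

What does zero-point energy do to each barrier? In the calculation, zero-point energy shifts the second reaction's barrier by -3.3 kcal/mol and the first reaction's by -1.7 kcal/mol; 1.6 kcal/mol lies between the two steps, and the lower one is the second reaction's.

What happens between enthalpy and free energy? At this step from enthalpy to free energy (harmonic, 1 atm) the second reaction's barrier shifts by +0.9 kcal/mol and the first reaction's by -0.1 kcal/mol; 1.0 kcal/mol lies between the two steps, and the higher one is the second reaction's.

What does the change of standard state do?

Moving the standard state from 1 atm to 1 M leaves both free-energy barriers as they are: in each reaction one species goes in and one saddle point comes out.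

Where does each zero-point step stand among other computed reactions of its kind? Set against them, the first reaction's zero-point step, -1.7 kcal/mol, lies between the first and the last tenth of the 5,363 computed reactions in which one molecule stays one: median -2.2 kcal/mol, first and last tenth -3.9 kcal/mol and -0.9 kcal/mol. Next to it, among the 1,588 computed reactions in which one molecule ends as more the zero-point step has a median of -4.2 kcal/mol and its first and last tenth at -6.1 kcal/mol and -2.3 kcal/mol: the second reaction's, -3.3 kcal/mol, lies between these two tenths.

Which barrier is the higher at the two ends of the series? There the first reaction's barrier is the higher in both: by 4.7 kcal/mol in electronic energy and by 5.9 kcal/mol in free energy (low modes after Grimme, 1 M), a gap wider by 1.2 kcal/mol.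

How do other pairs of this kind go? On the zero-point step once again, the zero-point step is the lower for the reaction whose molecule ends as more, as in 73 of 100 pairs of this kind.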